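In the diene `Cl[C:6]([CH:7]=[CH2:1])=[CH2:2]`, chlorine sits on the inner carbon C6, which is flanked by the methylene end C2 and by C7; C7 in turn carries the other methylene end, C1. In the dienophile `O=C/[CH:4]=[CH:5]/c1ccco1`, C4 bears the aldehyde group and C5 bears the furyl ring, the two groups lying trans across the double bond. The product `O=C[C@H:4]1[CH2:2][C:6](Cl)=[CH:7][CH2:1][C@@H:5]1c1ccco1` is a cyclohexene. Two new bonds are drawn in it: C1-C5 forms and C2-C4 forms. C7-C6 rises to a double bond, while C1-C7 drops to a single bond, C6-C2 drops to a single bond and C5-C4 drops to a single bond. The chlorine thus ends on the ring's remaining double bond, and the aldehyde and furyl groups end on neighbouring ring carbons. At the saddle point the reacting atoms form a ring of six atoms, the diene is s-cis and the approach is exo. This saddle point and the minima on both sides of it were optimised at B3LYP-D3(BJ)/def2-SVP; every other level enters as a single point on those structures.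

How high is the barrier at the level of the geometries, and what does each of the other levels make of it? By how much does each of them differ from the starting level? The convention comes first: barriers are counted from the separated molecules; unless something else is named they are given in electronic energy, in the gas phase, at B3LYP-D3(BJ)/def2-SVP. The geometry's own level gives a 13.3 kcal/mol barrier in electronic energy above the separated molecules at B3LYP-D3(BJ)/def2-SVP in the gas phase. One single-point level yields a 14.6 kcal/mol barrier in electronic energy above the separated molecules at M06-2X/6-31G(d)//B3LYP-D3(BJ)/def2-SVP in the gas phase. With the other basis set the result is a 16.4 kcal/mol barrier in electronic energy above the separated molecules at M06-2X/6-311+G(d,p)//B3LYP-D3(BJ)/def2-SVP in the gas phase. The remaining level returns a 14.9 kcal/mol barrier in electronic energy above the separated molecules at PBE0-D3(BJ)/def2-TZVP//B3LYP-D3(BJ)/def2-SVP in the gas phase.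

What does each level give for the reaction energy? The optimisation level has a -38.3 kcal/mol reaction energy in electronic energy between the separate, relaxed molecules of the two sides at B3LYP-D3(BJ)/def2-SVP in the gas phase. The single points give a -46.2 kcal/mol reaction energy in electronic energy between the separate, relaxed molecules of the two sides at M06-2X/6-31G(d)//B3LYP-D3(BJ)/def2-SVP in the gas phase, then a -42.2 kcal/mol reaction energy in electronic energy between the separate, relaxed molecules of the two sides at M06-2X/6-311+G(d,p)//B3LYP-D3(BJ)/def2-SVP in the gas phase. Then comes a -41.9 kcal/mol reaction energy in electronic energy between the separate, relaxed molecules of the two sides at PBE0-D3(BJ)/def2-TZVP//B3LYP-D3(BJ)/def2-SVP in the gas phase.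

The differences in the barrier are taken in the same order. Going from B3LYP-D3(BJ)/def2-SVP to M06-2X/6-31G(d)//B3LYP-D3(BJ)/def2-SVP, in electronic energy in the gas phase, raises the barrier, counted from the separated molecules, by 1.3 kcal/mol. Going from B3LYP-D3(BJ)/def2-SVP to M06-2X/6-311+G(d,p)//B3LYP-D3(BJ)/def2-SVP, in electronic energy in the gas phase, raises the barrier, counted from the separated molecules, by 3.1 kcal/mol. Going from B3LYP-D3(BJ)/def2-SVP to PBE0-D3(BJ)/def2-TZVP//B3LYP-D3(BJ)/def2-SVP, in electronic energy in the gas phase, raises the barrier, counted from the separated molecules, by 1.5 kcal/mol.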